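`CC/[CH:2]=[N+:5](/C)[O-:3].CC(=O)N[CH:1]=[CH2:8]>>CC[C@@H:2]1[N:5](C)[O:3][C@H:1](NC(C)=O)[CH2:8]1`

`CC/[CH:2]=[N+:5](/C)[O-:3].COC(=O)[CH:1]=[CH2:8]>>CC[C@@H:2]1[N:5](C)[O:3][C@H:1](C(=O)OC)[CH2:8]1`

As drawn, from left to right, either reaction is a 1,3-dipolar cycloaddition of a nitrone to an alkene.

Same in both: the nitrone, with an ethyl group on C2, a methyl group on N5 and O3 bonded to N5. As drawn, it has a C2-N5 double bond, a formal positive charge on N5 and a formal negative charge on O3. Each alkene is terminal: C8 is the methylene end, and C1 carries one hydrogen and the substituent.

The bond changes are also shared. C2-C8 forms and O3-C1 forms, closing the ring, while C2-N5 drops to a single bond and C8-C1 drops to a single bond. No atom leaves, so each product holds every atom of both partners.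

The one change is the group on C1, an atom of the new O3-C1 bond. In the acetamido member, the group's nitrogen is bonded to C1 and bears one hydrogen and an acetyl group. In the methoxycarbonyl member, the group's carbonyl carbon is bonded to C1 and bears the methoxy oxygen.

Each product is a saturated five-membered ring running O3, N5, C2, C8, C1, with the ethyl group on C2, the methyl group on N5 and the member's group on C1. Both C2 and C1 are drawn as stereocentres.

No lower barrier is named where the two lie within 1.0 kcal/mol; both members' barriers are counted from the separated molecules; all barriers here are electronic energies in the gas phase; the energies at both levels rest on the geometries optimised at B3LYP-D3(BJ)/def2-SVP.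

The acetamido member comes to a barrier of 8.1 kcal/mol at B3LYP-D3(BJ)/def2-SVP, the methoxycarbonyl member to one of 3.2 kcal/mol; the methoxycarbonyl member's is the lower by 4.9 kcal/mol.

The acetamido member's barrier stands at 14.1 kcal/mol and the methoxycarbonyl member's at 9.7 kcal/mol at ωB97M-V/def2-TZVP, a gap of 4.4 kcal/mol with the methoxycarbonyl member as the lower.

The change from B3LYP-D3(BJ)/def2-SVP to ωB97M-V/def2-TZVP moves the acetamido member's barrier by +6.0 kcal/mol and the methoxycarbonyl member's by +6.5 kcal/mol: the gap (the methoxycarbonyl member's barrier less the acetamido member's) goes from -4.9 kcal/mol to -4.4 kcal/mol and so moves by 0.5 kcal/mol.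

With 340 pairs of 432 reactions of this class counted, 5.3 kcal/mol is the median size of a barrier's move and 0.6 kcal/mol that of a gap's; eight of ten gaps move by 1.0 kcal/mol or less; where the gap is called at B3LYP-D3(BJ)/def2-SVP, in 249 pairs, the order holds at ωB97M-V/def2-TZVP in 214, turns in 1 and is too close to call in 34; this pair is one of those counted.

As for a further pair of this class, what the gap is at B3LYP-D3(BJ)/def2-SVP serves as the estimate at ωB97M-V/def2-TZVP, and eight of ten stay within 1.0 kcal/mol of that; a barrier by itself moves by 5.3 kcal/mol in the median, at least twice as far as a gap (0.6 kcal/mol); these numbers leave aside how near either level comes to the truth.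

Here the gap moves by 0.5 kcal/mol, which is within the allowance of 1.0 kcal/mol; the methoxycarbonyl member has the lower barrier at B3LYP-D3(BJ)/def2-SVP and at ωB97M-V/def2-TZVP alike: the order holds.

How often such an estimate holds was counted on some computed cases of the class; for further cases it may hold less often.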